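`Brc1ccc(/[CH:5]=[CH:9]/[CH2:6][B:2]2OCCO2)cc1>>Brc1ccc([C@H:5]([CH:9]=[CH2:6])[B:2]2OCCO2)cc1`

`c1ccc(C/[CH:5]=[CH:9]/[CH2:6][B:2]2OCCO2)cc1>>c1ccc(C[C@@H:5]([CH:9]=[CH2:6])[B:2]2OCCO2)cc1`

As drawn, from left to right, either reaction is a 1,3-borotropic shift of an allylboron compound.

The single change between the two structures is the group on C5. The 4-bromophenyl member carries a benzene ring with a bromine opposite the point of attachment, and that ring is bonded straight to C5. The benzyl member carries a plain benzene ring, with a methylene carbon standing between it and C5. Everything else is shared. Each starting material has a three-carbon chain, C5, C9 and C6, with a double bond between C5 and C9 and a methylene at C6. Boron, B2, sits on that methylene. The boron also carries two oxygens, tied back to each other through a two-carbon bridge, and this five-membered ring is drawn unchanged on both sides of the arrow. In both reactions the B2-C5 bond forms and the B2-C6 bond breaks. C9-C5 drops to a single bond and C6-C9 rises to a double bond. The varied group therefore sits on an atom that takes a new bond to boron, while no bond within the group itself changes. Each product has boron and the varied group on the same carbon, C5, which also holds a hydrogen and a vinyl group made of C9 and C6.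

Gaps of 1.0 kcal/mol or less are left uncalled; the numbers compared are electronic energies at B3LYP-D3(BJ)/def2-SVP; the zero of both barriers is the reactant at its lowest located minimum; each structure is the one optimised in the gas phase, with the solvent model added by a single-point calculation. The barriers in the gas phase are 42.0 kcal/mol for the 4-bromophenyl member and 40.5 kcal/mol for the benzyl member; between the two lies a gap of 1.5 kcal/mol, the benzyl member being the lower. For the 4-bromophenyl member the barrier in a conductor-like polarizable continuum model of acetonitrile is 42.1 kcal/mol, for the benzyl member it is 40.3 kcal/mol; the gap is 1.8 kcal/mol, and the lower barrier is the benzyl member's. The change from the gas phase to the conductor-like model of acetonitrile moves the 4-bromophenyl member's barrier by +0.1 kcal/mol and the benzyl member's by -0.2 kcal/mol; the gap between the two, counted as the benzyl member's barrier less the 4-bromophenyl member's, changes from -1.5 kcal/mol to -1.8 kcal/mol, by 0.3 kcal/mol. Over 90 counted pairs, made of 91 reactions of this class, a single barrier moves by a median of 0.5 kcal/mol, the gap of a pair by a median of 0.2 kcal/mol, signs left aside; eight of ten gaps stay within 0.4 kcal/mol; of the 56 pairs whose gap is called in the gas phase, the order in the conductor-like model of acetonitrile is the same in 54, the reverse in none and too close to call in 2; this pair is one of those counted. As for a further pair of this class, what the gap is in the gas phase serves as the estimate in the conductor-like model of acetonitrile, and eight of ten stay within 0.4 kcal/mol of that; the barriers themselves move at least twice as far: 0.5 kcal/mol in the median against 0.2 kcal/mol; what is counted is what the change of medium does to a pair's gap, not the error of the continuum model. Here the gap moves by 0.3 kcal/mol, which is within the allowance of 0.4 kcal/mol; and the order stands: the lower barrier is the benzyl member's in the gas phase and in the conductor-like model of acetonitrile.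

How often such an estimate holds was counted on some computed cases of the class; for further cases it may hold less often.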